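What kind of step is `CC[C:6]#[N+:9][CH2-:3].Cl[C:8]#[CH:2]>>CC[C:6]1=[N:9][CH2:3][C:8](Cl)=[CH:2]1`, and how does it run from one end to the other?

The step drawn here, read from left to right, is a 1,3-dipolar cycloaddition of a nitrile ylide to an alkyne. Let us take it slowly and start at the reactant end, where the two molecules stand as drawn and every bond is the one you see in the formulas. One partner is `CC[C:6]#[N+:9][CH2-:3]`. Its chain runs from the ethyl group to C6, from C6 to N9 and from N9 to C3. N9 carries the positive formal charge, and C3, a methylene end, carries the negative one. C6 and N9 are joined by a triple bond, and C3 hangs on N9 by a single bond. The other partner is `Cl[C:8]#[CH:2]`. C8 bears the chlorine, C2 bears the hydrogen, and the two are joined by a triple bond.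

Now turn to the right-hand side, `CC[C:6]1=[N:9][CH2:3][C:8](Cl)=[CH:2]1`. Two bonds form: C6-C2 and C3-C8. C2-C8 and C6-N9 are each drawn as a triple bond on the left and as a double bond on the right. The chlorine stays on C8, and the ethyl group stays on C6. C2 keeps its hydrogen and has C6 as a new neighbour. C3 carries two hydrogens and has N9 and C8 as its neighbours in the ring. The molecule on the right holds a five-membered ring. Read round, its ring atoms are C6, N9, C3, C8 and C2. Take your time with these labels, because we follow them from here on.

We need a convention for the numbers: unless the sentence names something else, read every energy as electronic energy at B3LYP-D3(BJ)/def2-SVP in the gas phase and every barrier as measured from the complex of the two partners. For the bonds, bond orders are Wiberg bond orders in the IAO basis. The path runs in one stage.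

Look now at the two pairs of atoms that the new bonds must join, C6 with C2 and C3 with C8. 2% into the stretch of the path in which the bonds change, the electronic energy at B3LYP-D3(BJ)/def2-SVP in the gas phase stands at 7.6 kcal/mol above the complex of the two partners; C6-C2 is 2.70 Å long (bond order 0.07), C3-C8 is 2.81 Å long (0.06).

Where does the transition state lie? The transition state comes at 22% of the stretch of the path in which the bonds change.

How high is that point? The climb comes out as a 9.9 kcal/mol barrier at B3LYP-D3(BJ)/def2-SVP in the gas phase, in electronic energy, above the complex of the two partners. Right beside it the calculation places an 11.4 kcal/mol barrier at ωB97M-V/def2-TZVP//B3LYP-D3(BJ)/def2-SVP in the gas phase, in electronic energy, above the complex of the two partners.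

How far have the two forming bonds come at that point? The two forming bonds have made 17% of their change in bond order at the transition state, on average: by that measure (under 40% early, over 60% late) it is early; where it lies on the way, in per cent of the stretch, is another measure.

Keep your eye on the same four atoms, C6, C2, C3 and C8. 97% into the stretch of the path in which the bonds change, the electronic energy at B3LYP-D3(BJ)/def2-SVP in the gas phase stands at 68.4 kcal/mol below the complex of the two partners; C6-C2 is 1.74 Å long (bond order 0.95), C3-C8 is 1.51 Å long (1.00). The point at 97% of that stretch is not the path's end: its energy stands 27.8 kcal/mol above the minimum at the product end of the path. For the step as a whole, the calculation finds a reaction energy of -96.2 kcal/mol at B3LYP-D3(BJ)/def2-SVP in the gas phase, in electronic energy, between the minima at the two ends of the path.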